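`c1coc([C:8]2=[CH:6][CH2:7]O[CH2:4]2)c1>>c1coc(-[c:8]2[cH:6][cH:7]o[cH:4]2)c1.[H][H]`

`c1cc([C:8]2=[CH:6][CH2:7]O[CH2:4]2)ccn1>>c1cc(-[c:8]2[cH:6][cH:7]o[cH:4]2)ccn1.[H][H]`

The pair shown is made of two reactions of a single class: from left to right as drawn, a loss of dihydrogen from a five-membered ring (a 1,4-elimination across the ring) each time.

Between the two drawings one group changes, the one on C8: the 2-furyl member has a furan ring there, bonded through the carbon beside its oxygen, and the 4-pyridyl member has a pyridine ring, bonded through the carbon opposite its nitrogen. On the left-hand side of each reaction stands a single molecule, a ring in which oxygen lies between C4 and C7, C4 carries H4, C7 carries H7, and C8 and C6 share a double bond. On the right-hand side stand two molecules: dihydrogen, and the ring as a furan ring, with the group still on C8. For both members the right-hand side has the H4-H7 bond, which the left-hand side lacks, and H4-C4 and C7-H7 are gone. In the ring, C8-C6 drops to a single bond, C4-C8 rises to a double bond, and C6-C7 rises to a double bond. The changed group sits on C8 on both sides, an atom that carries no hydrogen. C8 stands next to C4, which gives up H4. C7, which gives up H7, stands two bonds from C8, with C6 between them.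

A difference of 1.0 kcal/mol or less is too close to call; above that, the lower reaction energy is the more negative or less positive one; the four numbers rest on the structures optimised at B3LYP-D3(BJ)/def2-SVP; only the level changes; the reaction energies stay electronic and in the gas phase; for both members the reaction energy is taken between the separate, relaxed molecules of the two sides, right-hand side less left-hand side.

The reaction energies at B3LYP-D3(BJ)/def2-SVP are 14.4 kcal/mol (the 2-furyl member) and 13.3 kcal/mol (the 4-pyridyl member): the 4-pyridyl member is lower in reaction energy by 1.1 kcal/mol.

Taken at ωB97M-V/def2-TZVP, the reaction energy is 15.6 kcal/mol in the 2-furyl member's case and 14.5 kcal/mol in the 4-pyridyl member's: the 4-pyridyl member is lower in reaction energy by 1.1 kcal/mol.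

Run the 4-pyridyl member's reaction forwards and the 2-furyl member's backwards, on paper: the energy of that exchange is the 4-pyridyl member's reaction energy less the 2-furyl member's.

From B3LYP-D3(BJ)/def2-SVP to ωB97M-V/def2-TZVP, +1.2 kcal/mol is the shift of the 2-furyl member's reaction energy and +1.2 kcal/mol that of the 4-pyridyl member's: the difference stays at -1.1 kcal/mol, the same to the tenth.

From 178 reactions of this class 213 pairs were formed and counted: this change of level shifts a reaction energy by 1.5 kcal/mol and the difference within a pair by 0.1 kcal/mol, median sizes; in eight pairs out of ten the difference changes by at most 0.3 kcal/mol; a lower member can be named at B3LYP-D3(BJ)/def2-SVP in 88 pairs: at ωB97M-V/def2-TZVP the same member is lower in 83, the other in none, and the call is too close in 5; this pair is part of that count.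

Given a further pair from this class, no correction is applied: the difference at B3LYP-D3(BJ)/def2-SVP is taken over at ωB97M-V/def2-TZVP, and eight times out of ten that misses by 0.3 kcal/mol or less; the lower member stays the lower in 83 of 88 pairs that can be ranked; single reaction energies are shifted at least twice as much, 1.5 kcal/mol against 0.1 kcal/mol in the median; what is measured is the change of level, not the error of either level.

The rule holds exactly here: the difference is the same to the tenth at both settings; and the 4-pyridyl member keeps the lower reaction energy from B3LYP-D3(BJ)/def2-SVP to ωB97M-V/def2-TZVP.

How often such an estimate holds was counted on some computed cases of the class; for further cases it may hold less often.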